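Which bonds have to be made and which broken in `O=[C:6]1[O:2][C@H:10]2[CH:1]=[CH:4][C@:9]1(Cl)[CH:3]=[C:11]2c1ccc(C(F)(F)F)cc1>>O=[C:6]=[O:2].FC(F)(F)c1ccc(-[c:11]2[cH:10][cH:1][cH:4][c:9](Cl)[cH:3]2)cc1`? The step drawn here, read from left to right, is a retro-Diels-Alder loss of carbon dioxide from the bicyclic adduct of a 2-pyrone and an alkyne. Two bonds break, C9-C6 and C10-O2. Between atoms that stand apart on the left, no new bond forms. On the left is one molecule, a bicyclic compound with C9 and C10 as its bridgehead carbons. Three bridges join them: C6 with O2, C4 with C1, and C3 with C11, the last two each being a carbon-carbon double bond. C9 carries a chlorine atom and C10 a hydrogen. C6 is a carbonyl carbon, with a doubly bonded oxygen in addition to O2. C11 carries a phenyl ring with a trifluoromethyl group at its para position. On the right are two molecules. One is carbon dioxide, made of C6, O2 and the carbonyl oxygen; O2-C6 rises to a double bond. The other is a biaryl, and its chlorinated benzene ring is built from C11, C10, C1, C4, C9 and C3. C9-C4, C9-C3, C1-C10 and C10-C11, drawn as single bonds on the left, are bonds of that benzene ring on the right, as are C4-C1 and C3-C11, drawn as double bonds on the left. The chlorine on C9 and the aryl group on C11 stand meta to each other, with C3 between them. Every atom of the reactant appears in one of the two products. In this class one molecule becomes two; a single level serves throughout, B3LYP-D3(BJ)/def2-SVP in the gas phase, for geometries and harmonic frequencies too; a reaction energy here is the product side's energy less the reactant side's, taken between the separate, relaxed molecules of the two sides; free energies are for ideal gases at 298.15 K, each species at 1 atm. This step's reaction energy is -51.7 kcal/mol in electronic energy and -64.7 kcal/mol in free energy: a correction of -13.0 kcal/mol. The entropy term alone comes to -12.4 kcal/mol: two molecules move and turn freely where one did, and what was vibration is now free motion; zero-point energy and thermal enthalpy make up the other -0.6 kcal/mol of the correction. Across all classes, over 8,144 computed steps in which one molecule becomes two (none larger than 24 non-hydrogen atoms), around a median of -15.1 kcal/mol, four in five of the corrections lie from -17.1 kcal/mol to -13.3 kcal/mol; a step of an unknown class can go by this: take 15.1 kcal/mol off its electronic reaction energy, give or take 2.0 kcal/mol. The margin is too narrow for some kinds of splitting, though, which take off about 18 kcal/mol. Narrowed to this class (367 counted steps) the median correction is -13.5 kcal/mol and four in five fall between -14.4 kcal/mol and -12.9 kcal/mol; this step lies inside that range. For a further step of the class: take 13.5 kcal/mol off its electronic reaction energy to obtain the one in free energy; margin 0.9 kcal/mol (how far that range reaches from its median); a margin here is on the correction alone, not on the reaction energy's own accuracy. Here the rule by the count of molecules yields -66.8 kcal/mol and the calculation -64.7 kcal/mol: a gap of 2.1 kcal/mol, outside that rule's margin of 2.0 kcal/mol. The class's rule on this step: -51.7 kcal/mol less 13.5 kcal/mol gives -65.2 kcal/mol, 0.5 kcal/mol from the computed -64.7 kcal/mol, inside the class's margin of 0.9 kcal/mol; on this step the class's rule is the closer of the two.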